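The groups at the reacting atoms can be read from the reaction as drawn: `FC(F)(F)O[C:7]1=[C:2](Cl)[C@H:3]2CC[C@@H:4]1[C:6]2=[O:1]>>[O+:1]#[C-:6].FC(F)(F)O[C:7]1=[CH:4]CC[CH:3]=[C:2]1Cl`. As drawn, from left to right, this step is a cheletropic loss of carbon monoxide from a cyclic ketone to a diene. The carbonyl carbon C6 bears O1 and is bonded to the two ring-junction carbons C3 and C4. Each of these junction carbons carries one hydrogen and one methylene of a two-carbon bridge. C3 is also bonded to C2, which bears the chlorine, and C4 to C7, which bears the trifluoromethoxy group; C2 and C7 share a double bond. The reactant is a single bicyclic ketone of seven ring carbons, in which the carbonyl carbon forms a one-carbon bridge. On the product side stand two molecules. One is carbon monoxide, in which C6-O1 is drawn as a triple bond, with a positive formal charge on O1 and a negative one on C6. The other is the diene, a six-membered ring. C3-C6 breaks and C4-C6 breaks in the same step. No drawn bond joins two atoms that were apart in the reactant. C3-C2 rises to a double bond, C7-C4 rises to a double bond, and C2-C7 drops to a single bond. The comparison is of electronic energies in the gas phase; the geometries come from B3LYP-D3(BJ)/def2-SVP and stay the same at both levels; a reaction energy is the difference between the separate, relaxed molecules of the two sides. This step's reaction energy reads 3.5 kcal/mol at M06-2X/def2-TZVP and 5.9 kcal/mol at ωB97M-V/def2-TZVP: the reaction energy shifts by +2.4 kcal/mol. Over 454 counted steps of this class, the median shift is +1.8 kcal/mol, with eight of ten between +1.0 kcal/mol and +2.6 kcal/mol; this step is among those counted and lies inside that span. As to a further step of the class, the reaction energy at ωB97M-V/def2-TZVP is estimated as the one at M06-2X/def2-TZVP plus 1.8 kcal/mol, usually to within 0.8 kcal/mol, as far as that span reaches from the median; what the margin covers is the shift's spread among the counted steps, not the error of either level. On this step: 3.5 kcal/mol plus 1.8 kcal/mol gives 5.3 kcal/mol, where ωB97M-V/def2-TZVP gives 5.9 kcal/mol, 0.6 kcal/mol away, inside the margin.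

How often such an estimate holds was counted on some computed cases of the class; for further cases it may hold less often.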